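We begin at the reactant end of the path, where both molecules stand as drawn, and write the whole step on the board: `[CH:5]#[N+:1][NH-:3].C1CC[C:4](=[S:7])C1>>C1CC[C:4]2(C1)[NH:3][N:1]=[CH:5][S:7]2`. On the left we have a chain of three heavy atoms, C5, N1 and N3. C5 carries one hydrogen and is triple-bonded to N1, which bears the formal positive charge. N1 is singly bonded to N3, which carries one hydrogen and the formal negative charge. Beside this chain lies a five-membered carbon ring; C4 is a member of it and holds S7 by a double bond.

On the right the two molecules have become one. C5 is bonded to S7 and N3 to C4, so a new five-membered ring closes through C4, N3, N1, C5 and S7. C4 belongs to both rings. Two bonds form, C5-S7 and N3-C4. S7-C4 drops to a single bond, and C5-N1, triple on the left, stands double on the right. The formal charges are gone.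

As drawn, from left to right, this step is a 1,3-dipolar cycloaddition of a nitrile imine to a thiocarbonyl group.

Bond orders are Wiberg bond orders in the IAO basis. For the numbers ahead, energies are given in electronic energy at B3LYP-D3(BJ)/def2-SVP in the gas phase, unless something else is named, and a barrier is counted from the complex of the two partners.

We put a finger on the gap between C5 and S7 and on the gap between N3 and C4. As computed, at 2% of the stretch of the path in which the bonds change the electronic energy at B3LYP-D3(BJ)/def2-SVP in the gas phase is 2.3 kcal/mol above the complex of the two partners, with C5-S7 at 2.88 Å (bond order 0.07), N3-C4 at 2.90 Å (0.05).

Where along that stretch does the transition state lie? The transition state comes at 32% of the stretch of the path in which the bonds change. The path has a single stage.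

How high does the transition state stand above the complex? The climb comes out in the calculation as a barrier in electronic energy above the complex of the two partners at B3LYP-D3(BJ)/def2-SVP in the gas phase that comes to 4.2 kcal/mol. Beside it we write a barrier in electronic energy above the complex of the two partners at ωB97M-V/def2-TZVP//B3LYP-D3(BJ)/def2-SVP in the gas phase that comes to 5.8 kcal/mol.

How far have the bond changes come at the transition state? Judged by how far the bond changes have come at the transition state, 21% on average (under 40% early, over 60% late), the transition state is early; the per cent of the stretch says where it lies on the way, which is another measure.

Then we return to C5-S7 and N3-C4, on the product side of the transition state. Here the calculation has it that at 51% of the stretch of the path in which the bonds change the electronic energy at B3LYP-D3(BJ)/def2-SVP in the gas phase is 0.8 kcal/mol above the complex of the two partners, with C5-S7 at 2.24 Å (bond order 0.53), N3-C4 at 2.39 Å (0.36).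

At 51% of that stretch the path is not yet at its end: the energy there lies 51.4 kcal/mol above the minimum at the product end of the path. The calculation gives a reaction energy of -50.6 kcal/mol in electronic energy between the minima at the two ends of the path at B3LYP-D3(BJ)/def2-SVP in the gas phase.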